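In `COC(=O)C[C:6]1=[CH:9][C:1](=O)[C:4]1(C)C>>COC(=O)C[C:6]([CH:9]=[C:1]=O)=[C:4](C)C`, the bond that has to break is C1-C4, and every bond of the product joins atoms that are already joined in the reactant. As drawn, from left to right, this step is an electrocyclic ring opening of a cyclobutenone to a vinylketene. The reactant, `COC(=O)C[C:6]1=[CH:9][C:1](=O)[C:4]1(C)C`, is a four-membered ring that holds one carbon-carbon double bond and one ketone carbonyl group. Its ring atoms run C1, C9, C6, C4: C1 is the carbonyl carbon, C9 carries one hydrogen, C6 is double-bonded to C9 and carries a methylene group leading to a methyl ester, and C4 carries two methyl groups and is joined to both C1 and C6. The product, `COC(=O)C[C:6]([CH:9]=[C:1]=O)=[C:4](C)C`, is an open chain. C1-C9 rises to a double bond, which places C1 between its oxygen and C9 in a ketene unit. C9-C6 drops to a single bond, and this single bond links the ketene unit to C6. C6-C4 rises to a double bond, a new alkene that has the two methyl groups on its C4 end and the methylene group and C9 on its C6 end.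
Reaction energies are differences between the reactant and the product, each at its lowest located minimum; the energies are electronic, in the gas phase; the geometries come from B3LYP-D3(BJ)/def2-SVP and stay the same at both levels. For this step the calculation gives a reaction energy of -0.4 kcal/mol at B3LYP-D3(BJ)/def2-SVP and of -2.4 kcal/mol at B3LYP-D3(BJ)/def2-TZVP: a shift of -2.0 kcal/mol. Over 919 counted steps of this class, the median shift is -1.8 kcal/mol, with eight of ten between -2.9 kcal/mol and -0.7 kcal/mol; this step is among those counted and lies inside that span. As to a further step of the class, the estimate of the reaction energy at B3LYP-D3(BJ)/def2-TZVP is the value at B3LYP-D3(BJ)/def2-SVP less 1.8 kcal/mol, with a margin of 1.1 kcal/mol, that span's farthest reach from its median; that margin is on the change of level alone. For this step the rule yields -0.4 kcal/mol less 1.8 kcal/mol, that is -2.2 kcal/mol; the calculation at B3LYP-D3(BJ)/def2-TZVP has -2.4 kcal/mol; the difference, 0.2 kcal/mol, is inside the margin. On the same geometries the more reliable ωB97M-V/def2-TZVP gives this step a reaction energy of +2.2 kcal/mol. Whether the step is uphill or downhill therefore depends on the level.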